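`CC/[CH:7]=[N+:4](/C)[O-:3].C1CC1[C:5]#[CH:2]>>CC[C@H:7]1[N:4](C)[O:3][C:5](C2CC2)=[CH:2]1`

`CC(=O)/[CH:7]=[N+:4](/C)[O-:3].C1CC1[C:5]#[CH:2]>>CC(=O)[C@@H:7]1[N:4](C)[O:3][C:5](C2CC2)=[CH:2]1`

Taken from left to right as drawn, each of the two reactions is a 1,3-dipolar cycloaddition of a nitrone to an alkyne.

Common to both reactions is the alkyne on the left-hand side, with a cyclopropyl ring on C5 and a hydrogen on C2, the end of the triple bond C2-C5. Beside it stands a nitrone, in which C7 is doubly bonded to N4, and N4 bears a methyl group and O3; N4 carries a formal positive charge and O3 a formal negative charge. The right-hand side of each reaction holds one molecule, built around a five-membered ring that runs C7, N4, O3, C5, C2 and back to C7. Two bonds are new there: C7-C2 forms and O3-C5 forms. The double bond C7-N4 drops to a single bond, and the triple bond C2-C5 drops to a double bond. The formal charges on N4 and O3 are gone. The one group that is changed stands on C7, an atom whose bonds change, and it stays on C7 on both sides: an ethyl group in the ethyl member, drawn first, and an acetyl group in the acetyl member, drawn second.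

The structures of reactants and products were optimised once, at B3LYP-D3(BJ)/def2-SVP, and their harmonic frequencies come from that level too; neither the level nor the medium changes: each number is a reaction energy at B3LYP-D3(BJ)/def2-SVP in the gas phase; either member's reaction energy is a difference between the separate, relaxed molecules of the two sides: right-hand side less left-hand side; two reaction energies within 1.0 kcal/mol of each other are too close to call; otherwise the more negative one is named as the lower; in the free energies the temperature is 298.15 K and each molecule is an ideal gas at 1 atm; where two molecules become one, the free motion of two is traded for vibration in one, and the entropy so lost puts the reaction energy in free energy above the electronic one.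

In electronic energy the ethyl member shows a reaction energy of -49.5 kcal/mol, the acetyl member one of -47.7 kcal/mol; the two differ by 1.8 kcal/mol, with the ethyl member the lower.

In free energy, -32.7 kcal/mol is computed as the reaction energy of the ethyl member, -31.7 kcal/mol as that of the acetyl member: too close to call, the difference being 1.0 kcal/mol.

The difference, the acetyl member's reaction energy less the ethyl member's, is itself a reaction energy: that of a formal exchange, the acetyl member's reaction run forwards and the ethyl member's run backwards.

From electronic energy to free energy, +16.8 kcal/mol is the shift of the ethyl member's reaction energy and +16.0 kcal/mol that of the acetyl member's; the difference reads +1.8 kcal/mol in electronic energy and +1.0 kcal/mol in free energy and so changes by 0.8 kcal/mol.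

From 459 reactions of this class 480 pairs were formed and counted: a reaction energy shifts by 16.8 kcal/mol in the median, a difference by 0.5 kcal/mol (sizes only); eight in ten differences change by 1.1 kcal/mol at most; a lower member is named in electronic energy in 313 pairs; in free energy that member stays lower in 283, gives way in none, and the call is too close in 30; this pair was itself counted for the class.

On a further pair from this class, the difference in electronic energy is kept as the estimate in free energy, with 1.1 kcal/mol either way covering eight cases out of ten; the lower member stays the lower in 283 of 313 pairs that can be ranked; a difference changes by 0.5 kcal/mol in the median, a reaction energy on its own shifts by 16.8 kcal/mol: at least twice as much; whether the harmonic treatment is right in itself, these counts do not say.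

For this pair the rule is off by 0.8 kcal/mol, a miss within the 1.1 kcal/mol that covers eight pairs in ten; the ethyl member lies lower in electronic energy, while in free energy no lower member can be named.

How often such an estimate holds was counted on some computed cases of the class; for further cases it may hold less often.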